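`[CH2:9]=[CH:2][CH:3]=[CH2:4].C[C:6](C=O)=[CH2:5]>>C[C@@:6]1(C=O)[CH2:4][CH:3]=[CH:2][CH2:9][CH2:5]1`

`[CH2:9]=[CH:2][CH:3]=[CH2:4].C[C:6]([N+](=O)[O-])=[CH2:5]>>C[C@:6]1([N+](=O)[O-])[CH2:4][CH:3]=[CH:2][CH2:9][CH2:5]1`

Read from left to right, both reactions drawn here are of one class: each is a Diels-Alder reaction.

The single change between the two structures is the group on C6: the formyl member has a formyl group there, the nitro member a nitro group. In the formyl member the carbonyl carbon is the atom bonded to C6; in the nitro member it is the nitrogen, which carries a formal positive charge against the negative charge on one oxygen. The diene in both members is butadiene, a chain of four carbons running C9, C2, C3, C4, with its double bonds at C9-C2 and C3-C4. The partner in both is a substituted alkene: its double bond is C5-C6, C5 is a methylene end, and C6 also carries a methyl group. Two new bonds form, C9-C5 and C4-C6. C9-C2, C3-C4 and C5-C6 each drop to a single bond, and C2-C3 rises to a double bond. The changed group sits directly on C6, an atom that gains a bond, and none of its own bonds is among those that change. Each product is a cyclohexene, a ring of six carbons with its double bond at C2-C3, and C6 is the ring carbon bearing the methyl group and the formyl or nitro group.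

A gap is called only where it is larger than 1.0 kcal/mol; the kind of energy and the medium stay the same throughout: electronic energy, in the gas phase; the energies at both levels rest on the geometries optimised at B3LYP-D3(BJ)/def2-SVP; the two barriers have the same kind of zero: the separated molecules.

At B3LYP-D3(BJ)/def2-SVP, the formyl member has a barrier of 13.0 kcal/mol and the nitro member one of 10.6 kcal/mol: the nitro member has the lower barrier, by 2.4 kcal/mol.

The formyl member comes to a barrier of 20.2 kcal/mol at ωB97M-V/def2-TZVP, the nitro member to one of 17.8 kcal/mol, a gap of 2.4 kcal/mol with the nitro member as the lower.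

The barriers move by +7.2 kcal/mol for the formyl member and by +7.2 kcal/mol for the nitro member between B3LYP-D3(BJ)/def2-SVP and ωB97M-V/def2-TZVP; the gap, the nitro member's barrier less the formyl member's, stays at -2.4 kcal/mol: unchanged to the tenth.

With 3,504 pairs of 3,747 reactions of this class counted, the sizes of the moves have these medians: 6.8 kcal/mol for a barrier, 0.4 kcal/mol for a gap; for eight of ten gaps the move is 0.8 kcal/mol or less; of the 2,050 pairs whose gap is called at B3LYP-D3(BJ)/def2-SVP, the order at ωB97M-V/def2-TZVP is the same in 1,708, the reverse in 3 and too close to call in 339; this pair is among those counted.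

With a further pair of the class in view, the gap at ωB97M-V/def2-TZVP is estimated as the gap at B3LYP-D3(BJ)/def2-SVP, plus or minus 0.8 kcal/mol in eight cases of ten; a single barrier is another matter: its median move, 6.8 kcal/mol, is at least twice the gap's, 0.4 kcal/mol; how true either level is lies outside these numbers.

This pair's gap moves by 0.0 kcal/mol, within the allowance of 0.8 kcal/mol; the pair's order holds: the nitro member has the lower barrier at B3LYP-D3(BJ)/def2-SVP and at ωB97M-V/def2-TZVP.

How often such an estimate holds was counted on some computed cases of the class; for further cases it may hold less often.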